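The forecaster could see the drawing, the bonds that change, the level and the medium. It could see no number from the calculation. I begin from the same drawing: `FC(F)(F)[C:6]1=[C:7](Oc2ccccc2)[C:1](=[O:4])[C:5](=[O:3])[O:10]1>>[O+:3]#[C-:5].FC(F)(F)[C:6](=[O:10])[C:7](Oc1ccccc1)=[C:1]=[O:4]`. The step drawn here, read from left to right, is a loss of carbon monoxide from a furan-2,3-dione to an alpha-oxoketene.

I read the structure before anything else. The reactant holds a five-membered ring. Going round it I meet C6, C7, C1, C5 and O10. C6 carries the trifluoromethyl group and C7 carries the phenoxy group. C6 and C7 share the ring double bond. C1 carries O4 as a carbonyl oxygen and C5 carries O3 the same way. C5 is bonded to O10 and to C1, so C5 is the atom that gets cut out. Two bonds break, O10-C5 and C5-C1. That releases C5 with O3 as carbon monoxide. I commit to that reading. On the remaining chain O10-C6 rises to a double bond, C1-C7 rises to a double bond, and C7-C6 drops to a single bond, while in the leaving fragment C5-O3 rises to a triple bond. The ketene ends up at C1 and the ketone at C6.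

Now the forecaster's line of thought, in my own short version. The forecaster reasoned that the barrier would be set by the cost of breaking two ring bonds before the new pi systems had formed. The forecaster expected the two bonds to stretch out of step. It reasoned that O10-C5 would lengthen as O10 built its double bond to C6. It thought the trifluoromethyl group would help with that. It reasoned that C5-C1 would lengthen later, since C1 had to build the ketene. The forecaster concluded that the carbon-oxygen bond would be clearly longer than the carbon-carbon bond at the transition state. It reasoned that both bonds would be partly broken with neither gone, and it concluded that the transition state would be central.

That ends the forecast. I turn to the calculation and take the energy question at once. Energies are given in free energy (low modes after Grimme, 1 M) at ωB97M-V/def2-TZVP//B3LYP-D3(BJ)/def2-SVP in the gas phase, unless something else is named, and a barrier is counted from the reactant at its lowest located minimum. How high is the climb out of the ring? The calculation gives a barrier in free energy (low modes after Grimme, 1 M) above the reactant at its lowest located minimum at ωB97M-V/def2-TZVP//B3LYP-D3(BJ)/def2-SVP in the gas phase that comes to 24.5 kcal/mol. The blind forecast of 31.0 kcal/mol for the barrier in free energy (low modes after Grimme, 1 M) above the reactant at its lowest located minimum at ωB97M-V/def2-TZVP//B3LYP-D3(BJ)/def2-SVP in the gas phase came out 6.5 kcal/mol too high. For the step as a whole it yields a reaction energy of 2.7 kcal/mol in free energy (low modes after Grimme, 1 M) between the separate, relaxed molecules of the two sides at ωB97M-V/def2-TZVP//B3LYP-D3(BJ)/def2-SVP in the gas phase.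

Geometry is my next stop. I take the carbon-oxygen bond alone. The optimised reactant has O10-C5 measuring 1.39 Å at the reactant end of the path. Next comes O10-C5 measuring 2.17 Å at the transition state. The forecast of 2.08 Å for O10-C5 came out 0.09 Å too short, which counts as a hit.

The carbon-carbon bond gets the same treatment. The optimised reactant holds C5-C1 measuring 1.56 Å at the reactant end of the path. The path then brings C5-C1 measuring 2.05 Å at the transition state. The forecast of 1.78 Å for C5-C1 came out 0.27 Å too short.

I want bond orders now. Bond orders are Wiberg bond orders in the IAO basis and charges are IAO charges, at B3LYP-D3(BJ)/def2-SVP. The two breaking bonds stand at an O10-C5 bond order of 0.19 at the transition state and a C5-C1 bond order of 0.38. Around C6 I find an O10-C6 bond order of 1.63 and a C7-C6 bond order of 1.20. Around C1 I find a C1-C7 bond order of 1.35 and a C1-O4 bond order of 1.97. The leaving fragment has a C5-O3 bond order of 2.44.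

Charges come next, each atom beside its own reactant value. I write down O10 with a charge of -0.30 e at the reactant end of the path and O10 with a charge of -0.39 e at the transition state. I write down C5 with a charge of 0.47 e at the reactant end of the path and C5 with a charge of 0.29 e at the transition state. I write down C1 with a charge of 0.28 e at the reactant end of the path and C1 with a charge of 0.40 e at the transition state.

One question remains for me: where does the saddle point stand on the path? I go bond by bond. O10-C5 has covered 82% of the way to its product bond order. C5-C1 has covered 57% of the way to its product bond order. Along the path the bonds change in one stage, and along the path C5-C1 lags behind O10-C5. The two breaking bonds have made 69% of their change in bond order on average at the transition state. The blind forecast that the transition state would be central does not hold: the transition state is late.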